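How much of a barrier does the radical carbon in this molecule meet? The step as drawn is `N1[C@@H](c2c[c:5]c(cc2)OC[CH:4]=[CH2:1])NS(=O)(=O)c2cc(ccc21)Cl>>S1(c2cc(ccc2N[C@@H](c2c[c:5]3c(cc2)OC[C@@H:4]3[CH2:1])N1)Cl)(=O)=O`. The reaction is a five-membered ring closure by an aryl radical onto an allyl group.

Start with the left side. C5 is a benzene ring carbon that bears no substituent and carries the radical. The ring carbon next to C5 bears an oxygen, and from that oxygen a methylene group leads to C4, which is double-bonded to C1. C4 holds one hydrogen and C1 holds two. Elsewhere on the benzene ring sits a six-membered ring with the sulfonyl group and two nitrogens, and a chlorinated benzene ring is fused to it. That group is bonded to neither of the carbons that react.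

Now the right side. C4-C5 forms. The product holds a new five-membered ring, fused to the benzene ring, with the oxygen and the methylene group in it. C1-C4 becomes single, and C1 hangs off the new ring as a methylene group carrying the radical. Nothing breaks.

How far apart are the two joining carbons at the saddle point? The calculation returns C4-C5 of length 2.31 Å at the saddle, against C4-C5 at 1.52 Å at the end of the path. And what happens to the double bond? The optimised structures have C1-C4 at 1.32 Å at the path's start, C1-C4 at 1.34 Å at the saddle point and C1-C4 at 1.48 Å in the path's last minimum.

Now the energies. OrbMol v2 (a neural network potential) produced coordinates and energies. Read them this way: energies are gas-phase electronic energy, measured from the reactant-side minimum. Closing the ring costs a barrier that comes to 2.7 kcal/mol. For the whole step, the calculation gives a -34.5 kcal/mol reaction energy from the first minimum to the last. The path began from a single initial conformer. The potential imitates ωB97M-V in def2-TZVPD.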